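`C[SiH:3](C)[CH2:9][C:4](C=O)=[O:8]>>C[SiH:3](C)[O:8][C:4](C=O)=[CH2:9]`

`C[SiH:3](C)[CH2:9][CH:4]=[O:8]>>C[SiH:3](C)[O:8][CH:4]=[CH2:9]`

The two reactions drawn here belong to one class: read from left to right, each is a 1,3-shift of a silyl group from carbon to oxygen.

The silyl end is the same in the formyl member and the hydrogen member: Si3 carries one hydrogen and two methyl groups and is bonded to the methylene carbon C9, and C9 is bonded to the carbonyl carbon C4, which is double-bonded to O8. In both, the Si3-C9 bond breaks and the Si3-O8 bond forms. C9-C4 rises to a double bond and C4-O8 drops to a single bond. The one group that changes stands on C4: a formyl group in the formyl member, a hydrogen in the hydrogen member. C4 makes no new bond to another atom and loses none; it sits next to both C9 and O8, the two atoms whose bonds to Si3 break and form. The formyl member starts as a ketone with an aldehyde group beside it, and the hydrogen member starts as a plain aldehyde. Each product is a silyl enol ether with a terminal methylene at C9: O8 carries the silyl group, and C4 keeps its formyl group or its hydrogen.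

Either member's barrier starts from the reactant at its lowest located minimum; both levels are asked on one set of geometries, optimised at B3LYP-D3(BJ)/def2-SVP; which barrier is the lower is said only for gaps over 1.0 kcal/mol; electronic energy and the gas phase hold for every barrier here.

At M06-2X/def2-TZVP, the formyl member has a barrier of 33.5 kcal/mol and the hydrogen member one of 32.4 kcal/mol: the hydrogen member has the lower one, by 1.1 kcal/mol.

At ωB97M-V/def2-TZVP the calculation gives 32.6 kcal/mol for the formyl member and 31.8 kcal/mol for the hydrogen member: the two lie 0.8 kcal/mol apart, too close to call.

Set against M06-2X/def2-TZVP, ωB97M-V/def2-TZVP moves the formyl member's barrier by -0.9 kcal/mol and the hydrogen member's by -0.6 kcal/mol; taken as the hydrogen member's barrier less the formyl member's, the gap is -1.1 kcal/mol at M06-2X/def2-TZVP and -0.8 kcal/mol at ωB97M-V/def2-TZVP, a move of 0.3 kcal/mol.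

For the 196 pairs counted in this class, which 185 reactions make up, a single barrier moves by a median of 0.6 kcal/mol, the gap of a pair by a median of 0.2 kcal/mol, signs left aside; eight of ten gaps keep within 0.5 kcal/mol; the order that is called at M06-2X/def2-TZVP, in 126 pairs, stands at ωB97M-V/def2-TZVP in 118, is turned round in none and is too close to call in 8; this pair is one of those counted.

For a further pair of this class, the gap at ωB97M-V/def2-TZVP is usually found within 0.5 kcal/mol of the gap at M06-2X/def2-TZVP; a single barrier is another matter: its median move, 0.6 kcal/mol, is at least twice the gap's, 0.2 kcal/mol; these numbers are on the change of level alone, not on how true either level is.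

Here the gap moves by 0.3 kcal/mol and so lies within the 0.5 kcal/mol that eight of ten keep; and the order that is called at M06-2X/def2-TZVP cannot be called at ωB97M-V/def2-TZVP.

How often such an estimate holds was counted on some computed cases of the class; for further cases it may hold less often.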